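I read the drawing: `c1c(n[nH]c1-c1ccc(N)cc1)-c1cc(cc[c:2]1[O-:1])C.C[CH2:8][Br:7]>>Cc1cc[c:2](c(c1)-c1n[nH]c(-c2ccc(cc2)N)c1)[O:1][CH2:8]C.[Br-:7]`. O1 carries the negative charge and sits on the ring carbon C2. The ring carbon beside C2 bears a pyrazole ring, and that ring carries an aminophenyl group. A methyl group stands para to O1. On the other side, C8 is a methylene carbon. It bears Br7 and a methyl group. O1-C8 has to form. C8-Br7 has to break. In the products, Br7 is a bromide ion.

What happens here is an SN2 attack on an alkyl halide by an aryloxide.

What should such reactants do? The forecaster reasoned that a phenoxide would be a weaker nucleophile than an alkoxide with its charge spread into the ring. It judged that this charge could also reach slightly into the pyrazole ring. The forecaster thought the methyl group on C8 would raise the barrier somewhat compared with a methyl halide. It thought the loss of low-mode entropy would add to the free energy as well. The forecaster reasoned that bromide would be a good leaving group. The forecaster expected a roughly central transition state with C8-Br7 stretched and O1-C8 longer than in the product.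

Now I turn to the calculation. Both geometries and energies come from OrbMol v2, which is a neural network potential. The scale is gas-phase free energy (298 K, 1 atm, low modes treated after Grimme), from the partners' complex, unless noted. GFN2-xTB provided charges and Wiberg bond orders.

I want the lengths, and I take the three pictures in turn. I begin with C8-Br7 measuring 1.98 Å at the reactant end. Next comes 2.10 Å for O1-C8 and 2.40 Å for C8-Br7 in the transition state. Then I look at O1-C8 at 1.43 Å at the product end.

The blind forecast of 2.03 Å for O1-C8 at the saddle ended up 0.07 Å too short. As for the breaking bond, the guess of 2.36 Å for C8-Br7 lay 0.04 Å too short.

How far have the bonds changed at the saddle point? I read O1-C8 with a bond order of 0.32, C8-Br7 with a bond order of 0.53 and C2-O1 with a bond order of 1.33.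

Which partner gives electrons? I settle that with the charges: the substrate has given up charge at the transition state, and the bromoethane has taken up charge at the transition state.

One question remains for me: how high is the climb? The calculation yields a 14.1 kcal/mol barrier. The blind guess of 17.0 kcal/mol for the barrier was 2.9 kcal/mol too high. The path began from a single initial conformer. The potential approximates ωB97M-V with def2-TZVPD.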